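Study notes, reactant end of the path. Two partners, with every bond still as drawn on the left of this: `C=C/[CH:8]=[N+:7](/C)[O-:1].CC(=O)[C:9](C)=[CH2:2]>>C=C[C@H:8]1[N:7](C)[O:1][CH2:2][C@:9]1(C)C(C)=O`. As drawn, from left to right, this step is a 1,3-dipolar cycloaddition of a nitrone to an alkene.

Left partner: C8 carries a vinyl group and one hydrogen and is double-bonded to N7. N7 carries a methyl group and O1; the formal plus sits on N7 and the formal minus on O1. Right partner: C9 is double-bonded to the methylene carbon C2 and carries a methyl group and an acetyl group. Reading across to the right-hand side, two new bonds form: C8-C9 and O1-C2. O1, the negatively charged end of the left partner, takes C2, and C8 takes C9. C8-N7 drops to a single bond, and C9-C2 drops to a single bond. The formal charges are gone on the product side. The drawn product holds a five-membered ring running O1, N7, C8, C9, C2, with the vinyl group on C8 and the methyl and acetyl groups both on C9. C8 and C9 are stereocentres there. The shape of this path is endo, with acetyl as the reference group, and s-cis.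

Housekeeping for the numbers: energies are given in electronic energy at B3LYP-D3(BJ)/def2-SVP in the gas phase and a barrier is counted from the complex of the two partners, unless something else is named. Also, the charges are IAO charges and the bond orders are of Wiberg's kind, in the IAO basis.

The atoms to watch in the calculation are the pairs C8 and C9, O1 and C2. 3% into the stretch of the path in which the bonds change, the electronic energy at B3LYP-D3(BJ)/def2-SVP in the gas phase stands at 3.5 kcal/mol above the complex of the two partners; C8-C9 is 2.97 Å long (bond order 0.03), O1-C2 is 2.36 Å long (0.11).

Where does the transition state lie? The transition state is reached at 49% of the stretch of the path in which the bonds change. Judged by how far the bond changes have come at the transition state, 45% on average (under 40% early, over 60% late), the transition state is central; the per cent of the stretch says where it lies on the way, which is another measure.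

How high is that saddle point? The climb comes out as a barrier of 15.3 kcal/mol at B3LYP-D3(BJ)/def2-SVP in the gas phase, in electronic energy, above the complex of the two partners. Beside it stands a barrier of 17.0 kcal/mol at ωB97M-V/def2-TZVP//B3LYP-D3(BJ)/def2-SVP in the gas phase, in electronic energy, above the complex of the two partners.

Do C8-C9 and O1-C2 change together, or one after the other? Along the path C8-C9 lags behind O1-C2. In numbers, O1-C2 is half changed at 41% of the stretch of the path in which the bonds change, and C8-C9 is half changed at 70% of that stretch. Along the path the bonds change in one stage.

Now look again at C8-C9 and O1-C2. 76% into the stretch of the path in which the bonds change, the electronic energy at B3LYP-D3(BJ)/def2-SVP in the gas phase stands at 10.0 kcal/mol above the complex of the two partners; C8-C9 is 2.10 Å long (bond order 0.54), O1-C2 is 1.50 Å long (0.86). The path goes on beyond the point at 76% of that stretch: the energy there is still 17.1 kcal/mol above the minimum at the product end of the path. The calculation gives a reaction energy of -7.1 kcal/mol at B3LYP-D3(BJ)/def2-SVP in the gas phase, in electronic energy, between the minima at the two ends of the path. With the geometries unchanged, a better level, ωB97M-V/def2-TZVP, gives this step a reaction energy of -17.3 kcal/mol.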